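`C[C:2]1=[CH:1][S:7][C@H:9]1c1ccoc1`

How high is the barrier for this step, and how far does that number differ from one level of theory to the next?

The bonds to watch are S7-C9, S7-C1, C1-C2 and C2-C9, and all four belong to the ring of the reactant, as the reaction shows: `C[C:2]1=[CH:1][S:7][C@H:9]1c1ccoc1>>C/[C:2]([CH:1]=[S:7])=[CH:9]\c1ccoc1`. S7-C9 breaks, and the drawing joins no two atoms that were apart. C1-C2 drops to a single bond, S7-C1 rises to a double bond, and C2-C9 rises to a double bond. The methyl group stays on C2 and the five-membered oxygen ring stays on C9. The product is an open chain with sulfur at its end. As drawn, from left to right, this step is a four-electron ring opening of a 2H-thiete.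

The saddle point and the minima on both sides were optimised at B3LYP-D3(BJ)/def2-SVP, and every other level you will meet here is a single point on those geometries. That leaves two questions open. How high does the saddle point stand above the reactant at the level of the geometry? And what does each other level give for the same structures? Unless the sentence names something else, read every energy as electronic energy at B3LYP-D3(BJ)/def2-SVP in the gas phase and every barrier as measured from the reactant at its lowest located minimum.

The calculation finds a barrier that comes to 17.3 kcal/mol above the reactant at its lowest located minimum, in electronic energy at B3LYP-D3(BJ)/def2-SVP in the gas phase for this ring opening. The product end of the path carries a reaction energy that comes to -12.9 kcal/mol between the reactant and the product, each at its lowest located minimum, in electronic energy at B3LYP-D3(BJ)/def2-SVP in the gas phase.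

Now take the other levels by name, one after another, and read each against the level of the geometry. Start with the level whose name shares its stem with that one, where the step has a barrier that comes to 15.5 kcal/mol above the reactant at its lowest located minimum, in electronic energy at B3LYP/6-31G(d)//B3LYP-D3(BJ)/def2-SVP in the gas phase. Beside it stands a reaction energy that comes to -14.1 kcal/mol between the reactant and the product, each at its lowest located minimum, in electronic energy at B3LYP/6-31G(d)//B3LYP-D3(BJ)/def2-SVP in the gas phase. In electronic energy in the gas phase, the change from B3LYP-D3(BJ)/def2-SVP to B3LYP/6-31G(d)//B3LYP-D3(BJ)/def2-SVP lowers the barrier, counted from the reactant at its lowest located minimum, by 1.8 kcal/mol.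

A different name comes next, and with it the step has a barrier that comes to 21.7 kcal/mol above the reactant at its lowest located minimum, in electronic energy at PBE0-D3(BJ)/def2-TZVP//B3LYP-D3(BJ)/def2-SVP in the gas phase. Beside it stands a reaction energy that comes to -6.7 kcal/mol between the reactant and the product, each at its lowest located minimum, in electronic energy at PBE0-D3(BJ)/def2-TZVP//B3LYP-D3(BJ)/def2-SVP in the gas phase. In electronic energy in the gas phase, the change from B3LYP-D3(BJ)/def2-SVP to PBE0-D3(BJ)/def2-TZVP//B3LYP-D3(BJ)/def2-SVP raises the barrier, counted from the reactant at its lowest located minimum, by 4.4 kcal/mol.

The remaining two levels share one functional and differ in basis set. With the first of these basis sets the step has a barrier that comes to 23.3 kcal/mol above the reactant at its lowest located minimum, in electronic energy at ωB97X-D/6-311+G(d,p)//B3LYP-D3(BJ)/def2-SVP in the gas phase. Beside it stands a reaction energy that comes to -6.7 kcal/mol between the reactant and the product, each at its lowest located minimum, in electronic energy at ωB97X-D/6-311+G(d,p)//B3LYP-D3(BJ)/def2-SVP in the gas phase. In electronic energy in the gas phase, the change from B3LYP-D3(BJ)/def2-SVP to ωB97X-D/6-311+G(d,p)//B3LYP-D3(BJ)/def2-SVP raises the barrier, counted from the reactant at its lowest located minimum, by 6.0 kcal/mol.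

With the second basis set the step has a barrier that comes to 24.2 kcal/mol above the reactant at its lowest located minimum, in electronic energy at ωB97X-D/def2-TZVP//B3LYP-D3(BJ)/def2-SVP in the gas phase. Beside it stands a reaction energy that comes to -6.1 kcal/mol between the reactant and the product, each at its lowest located minimum, in electronic energy at ωB97X-D/def2-TZVP//B3LYP-D3(BJ)/def2-SVP in the gas phase. In electronic energy in the gas phase, the change from B3LYP-D3(BJ)/def2-SVP to ωB97X-D/def2-TZVP//B3LYP-D3(BJ)/def2-SVP raises the barrier, counted from the reactant at its lowest located minimum, by 6.9 kcal/mol.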